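A: Start with `O=[C:8]([CH3:9])[CH2:5]CO`. The carbonyl carbon C8 carries the methyl group C9 on one side and the methylene carbon C5 on the other. C5 bears H5 and continues into a hydroxymethyl arm.

B: And the products?

A: `[CH4:9]` and `O=[C:8]=[CH:5]CO`. C9-C8 breaks, C5-H5 breaks, and C9-H5 forms. The carbonyl oxygen stays on C8. C8-C5 rises to a double bond. The reacting atoms C9, C8, C5 and H5 close a ring of four atoms at the transition state.

B: What would one say from the drawing alone, with no number at hand?

A: A forecaster who saw only the structures tried that. The forecaster reasoned that bonding should be poor in so small a ring, with the hydrogen caught between two carbons that are themselves parting. It reasoned that the products should lie well above the reactant. From both points it expected a very high barrier. The forecaster thought that the substituent on C5 could take a little off that barrier by donating into the new cumulated system.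

B: And the place of the saddle point?

A: The forecaster argued that products so high in energy should give a transition state like them, so it expected a late one.

B: The sequence of the bond changes?

A: The forecaster reasoned that H5 would have to leave C5 before the methyl carbon could bind it well, so it expected C5-H5 to change before C9-H5. The forecaster pictured no intermediate and no second event behind the saddle point, so it expected a single continuous stage.

B: Then walk the path. Conventions, please.

A: For the energies, the level is B3LYP-D3(BJ)/def2-SVP in the gas phase and the energies are given in electronic energy, unless something else is named; a barrier is counted from the minimum at the reactant end of the path. For the bonding, the charges are IAO charges and the bond orders are of Wiberg's kind, in the IAO basis.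

B: Where do the four ring atoms stand near the reactant end?

A: Look at the distance from H5 to the methyl carbon and at the two bonds that are to go: 4% into the stretch of the path in which the bonds change, the electronic energy at B3LYP-D3(BJ)/def2-SVP in the gas phase stands at 25.0 kcal/mol above the minimum at the reactant end of the path; C9-H5 is 2.40 Å long (bond order 0.00), C5-H5 is 1.15 Å long (0.82), C9-C8 is 1.63 Å long (0.94).

B: How high is the top?

A: The path passes over a barrier of 89.9 kcal/mol in electronic energy above the minimum at the reactant end of the path at B3LYP-D3(BJ)/def2-SVP in the gas phase. With the second functional on the same geometries the result is a barrier of 91.3 kcal/mol in electronic energy above the minimum at the reactant end of the path at ωB97M-V/def2-TZVP//B3LYP-D3(BJ)/def2-SVP in the gas phase.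

B: So, for the height.

A: The blind forecast of 80.0 kcal/mol for the barrier in electronic energy above the minimum at the reactant end of the path at B3LYP-D3(BJ)/def2-SVP in the gas phase was 9.9 kcal/mol too low.

B: Where on the path does that top lie?

A: In the calculation, the transition state lies at 43% of the stretch of the path in which the bonds change. On its character, the blind forecast that the transition state would be late does not hold: judged by how far the bond changes have come, the transition state is central.

B: What do the bonds look like there?

A: Among the two bonds to H5, at the transition state, C9-H5 is less advanced than C5-H5. For the two that go, at the transition state, C5-H5 is further along than C9-C8.

B: Does that fix a sequence for the whole path?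

A: Regarding the two bonds to H5, the blind forecast that C5-H5 would change before C9-H5 along the path has the numbers leaning for it: they put C5-H5 ahead, though not by enough on every measure for a firm call.

B: Now the far end. What is there to look at?

A: The new methane, and its distance from C8: 98% into the stretch of the path in which the bonds change, the electronic energy at B3LYP-D3(BJ)/def2-SVP in the gas phase stands at 53.4 kcal/mol above the minimum at the reactant end of the path; C9-H5 is 1.09 Å long (bond order 0.90), C5-H5 is 2.23 Å long (0.01), C9-C8 is 2.32 Å long (0.07).

B: And is there any second event between the top and that point?

A: The blind forecast that the path would run in one stage holds: along the path the bonds change in one stage.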